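`[BH3-:5][NH3+:9].FC(F)(F)[C:3](c1ccccn1)=[O:1]>>[BH2:5][NH2:9].FC(F)(F)[C@H:3](c1ccccn1)[OH:1]`

`[BH3-:5][NH3+:9].COc1cccc([C:3](C(F)(F)F)=[O:1])c1>>[BH2:5][NH2:9].COc1cccc([C@@H:3](C(F)(F)F)[OH:1])c1`

One class holds both reactions shown: taken from left to right as drawn, either one is a transfer of two hydrogens from an amine borane to a carbonyl group.

One group separates the two structures: the 2-pyridyl member carries a 2-pyridyl ring on C3, where the 3-methoxyphenyl member carries a 3-methoxyphenyl ring. The left-hand side of each reaction holds two separate molecules, the amine borane and a ketone. In the amine borane, B5 is bonded to N9, with H5 among the three hydrogens on B5 and H9 among the three on N9. In the ketone, C3 is the carbonyl carbon, double-bonded to O1 and bearing a trifluoromethyl group as well as the varied ring. The right-hand side of each reaction also holds two molecules: an alcohol, and the boron-nitrogen molecule with two hydrogens on B5 and two on N9. In both members the right-hand side has two bonds that the left-hand side lacks, H9-O1 and H5-C3. Two bonds of the left-hand side are gone, H9-N9 and B5-H5. C3-O1 drops to a single bond. On both sides of both reactions, the varied ring is bonded directly to C3, an atom whose bonds change. In the 2-pyridyl member, the ring nitrogen lies two bonds from C3. In the 3-methoxyphenyl member, the methoxy group stands on the ring carbon three bonds from C3.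

One definition serves both members: right-hand side less left-hand side, taken between the separate, relaxed molecules of the two sides; the four reaction energies are computed at B3LYP-D3(BJ)/def2-SVP for the gas phase; the structures of reactants and products were optimised once, at B3LYP-D3(BJ)/def2-SVP, and their harmonic frequencies come from that level too; lower means more negative or less positive, and a lower member is named only where the two differ by more than 1.0 kcal/mol; free energy is meant at 298.15 K, with each molecule as an ideal gas at 1 atm. Taken in electronic energy, the reaction energy is -29.6 kcal/mol in the 2-pyridyl member's case and -23.2 kcal/mol in the 3-methoxyphenyl member's; the 2-pyridyl member's reaction energy is the lower of the two, by 6.4 kcal/mol. In free energy the reaction energy of the 2-pyridyl member is -27.9 kcal/mol and that of the 3-methoxyphenyl member -21.9 kcal/mol; the difference comes to 6.0 kcal/mol, and the lower value belongs to the 2-pyridyl member. Subtracting the 2-pyridyl member's reaction energy from the 3-methoxyphenyl member's gives the energy of a formal exchange: the 3-methoxyphenyl member's reaction forwards, the 2-pyridyl member's backwards. As the kind of energy changes, the 2-pyridyl member's reaction energy shifts by +1.7 kcal/mol, the 3-methoxyphenyl member's by +1.3 kcal/mol; the difference was +6.4 kcal/mol and becomes +6.0 kcal/mol: a change of 0.4 kcal/mol. Within the class (271 counted pairs from 249 reactions), signs aside, the median is 2.0 kcal/mol for a reaction energy's shift and 0.4 kcal/mol for a difference's change, and 0.8 kcal/mol bounds the change in eight pairs out of ten; ranking is possible in electronic energy for 198 pairs: in free energy the ranking comes out the same in 184, opposite in none, too close to call in 14; this pair was itself counted. On a further pair from this class, the difference in electronic energy serves as the estimate in free energy, to within 0.8 kcal/mol eight times out of ten; in 184 of the 198 ranked pairs the lower member stays the same; single reaction energies are shifted at least twice as much, 2.0 kcal/mol against 0.4 kcal/mol in the median; the counts compare one setting with the other and give no verdict on the harmonic treatment. This pair's own difference changes by 0.4 kcal/mol between the two settings, within the rule's 0.8 kcal/mol; the ranking is the same both times: the 2-pyridyl member lies lower in electronic energy and in free energy.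

How often such an estimate holds was counted on some computed cases of the class; for further cases it may hold less often.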